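`[Au+:2]<-1(<-[C:3](#[CH:6]1)CN[C:5](C1CC[C@@H](C=1CC)O)=[O:4])<-[P:1](c1c(cccc1)-c1c(OC)cccc1OC)(C1CCCCC1)C1CCCCC1`

We begin with the organic partner, an amide whose nitrogen carries a propargyl group and whose carbonyl carbon C5 sits on a cyclopentene ring bearing ethyl and hydroxy groups; the terminal alkyne C3-C6 of that propargyl group is bound side-on to gold, Au2. We put the whole step on the board: `[Au+:2]<-1(<-[C:3](#[CH:6]1)CN[C:5](C1CC[C@@H](C=1CC)O)=[O:4])<-[P:1](c1c(cccc1)-c1c(OC)cccc1OC)(C1CCCCC1)C1CCCCC1>>[Au:2](<-[P:1](c1ccccc1-c1c(cccc1OC)OC)(C1CCCCC1)C1CCCCC1)/[CH:6]=[C:3]1/[O:4][C:5](=[NH+]C1)C1CC[C@@H](C=1CC)O`

An arrow in the drawing shows a ligand atom that lends electrons to the metal, and arrows from neighbouring carbons stand together for one side-on hold. The source of structures and energies is OrbMol v2, a neural network potential. At the start Au2 bears a dimethoxybiphenylyl dicyclohexylphosphine. We read its phosphorus, P1, as the atom that holds Au2 at both ends of the drawing. The system bears a single positive charge, with no counterion.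

Now we follow the moving atoms. The amide carbonyl, O4 on C5, is the attacker, and a methylene group links the amide nitrogen to C3. The step is the closure of a five-membered ring by an amide oxygen on a gold-bound alkyne. As the drawing has it, C3-O4 forms while Au2-C3 breaks. In the end structure we find a vinyl gold, with Au2 on C6, and the ring nitrogen now carries the formal positive charge. The cyclopentene with its ethyl and hydroxy groups stays on C5 throughout.

The drawing leaves us several questions, and we set up three columns to answer them. How far has O4 come toward C3 at the top, and how much of its hold on C3 has Au2 given up by then?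

C3-O4 runs from 2.10 Å at the top to 1.47 Å at the finish. At the top Au2-C3 measures 2.70 Å; it is 2.33 Å at the outset and 2.97 Å at the finish.

What becomes of the hold on C6?

Au2-C6 is 2.23 Å at the outset, 2.12 Å at the top and 2.06 Å at the finish, and the angle Au2-C6-C3 runs from 79° through 104° at the top to 122°.

Do the alkyne and the carbonyl feel the attack?

At the outset C6-C3 is 1.22 Å, at the top 1.25 Å, at the finish 1.31 Å; at the outset O4-C5 is 1.22 Å, at the top 1.24 Å, at the finish 1.30 Å.

And what happens to the angle at gold once the carbon is held end-on?

The angle P1-Au2-C6 is 174° at the top and 176° at the finish.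

OrbMol v2 approximates ωB97M-V/def2-TZVPD, and a small network taught at this level on like steps corrected the electronic energies. That leaves us with two questions on the board: what does the climb cost, and where does the step end? Energies are gas-phase electronic energy, measured from the starting form. From the outset, the step has to clear a 5.2 kcal/mol barrier. A single starting conformer underlies the barrier. The step ends 10.6 kcal/mol below its start. The earlier and later steps of the cycle were not calculated.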